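Notes to self on the rearrangement of `C=C(C)OC/C=C/c1ccoc1` to `C=C[C@H](CC(C)=O)c1ccoc1`. What the forecaster could see: the two drawn structures, the list of bonds that change, the level and the medium. What it could not see: any number from the calculation, whether an energy, a length or a bond order.

What the drawings say, with labels: `C[C:8](=[CH2:1])[O:3][CH2:2]/[CH:6]=[CH:7]/c1ccoc1>>C[C:8]([CH2:1][C@H:7](c1ccoc1)[CH:6]=[CH2:2])=[O:3]`. C8 carries a methyl group and a methylene end, C1, and is joined through O3 to C2. C2 is linked to C6, and C6 to C7, which bears the furyl ring. C1-C7 forms. O3-C2 breaks. C8-O3 rises to a double bond, so the product is a methyl ketone. C2-C6 rises to a double bond and becomes a vinyl group. C1-C8 drops to a single bond, and so does C6-C7. The reacting atoms C1, C8, O3, C2, C6 and C7 form a ring of six atoms at the saddle point, and its shape is a chair.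

Now the forecast, kept short. The forecaster reasoned that all the bond changes would happen within a single transition state. It reasoned that the methyl group on C8 would feed electron density into the vinyl ether part and ease the departure of O3 from C2, so that the barrier should come out somewhat below that of the parent system. The forecaster thought that the furyl ring would partly cancel this benefit, since the ring would give up its conjugation with the allyl double bond once C7 turns tetrahedral. The forecaster argued that the furyl ring could also spread out partial charge building at C7. From that it expected the forming bond to be rather long and the breaking bond to be already stretched. In bond-order terms, the forecaster pictured a transition state sitting midway between the two sides.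

On to the calculation, geometry first. The optimised saddle point has a single imaginary frequency of 409i cm-1, and the path runs in one stage. The new carbon-carbon contact comes out with C1-C7 at 2.38 Å at the transition state; for reference, the finished bond has C1-C7 at 1.55 Å at the product end of the path. The blind forecast of 2.30 Å for C1-C7 at the transition state was 0.08 Å too short, which counts as a hit. The ether bond starts with O3-C2 at 1.42 Å at the reactant end of the path and reaches O3-C2 at 1.97 Å at the transition state. About this distance: the forecast of 1.92 Å for O3-C2 was 0.05 Å too short, which counts as a hit.

Next question: how far along are the bonds? A convention for my later self: charges are IAO charges and bond orders are Wiberg bond orders in the IAO basis, at B3LYP-D3(BJ)/def2-SVP. The saddle point shows a C1-C7 bond order of 0.29 at the transition state and an O3-C2 bond order of 0.39. In terms of progress, C1-C7 has covered 30% of the way to its product bond order, while O3-C2 has covered 58% of the way to its product bond order. As an overall figure, the two forming and breaking bonds have made 44% of their change in bond order on average. Where that puts the saddle point on the path: the blind forecast that the transition state would be central holds: the transition state is central.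

The four bonds that only change order are worth a line too. The vinyl ether side has a C1-C8 bond order of 1.48 at the transition state and a C8-O3 bond order of 1.38. The allyl side has a C2-C6 bond order of 1.44 and a C6-C7 bond order of 1.45.

Energies come at the end. Convention, stated once: the level is ωB97M-V/def2-TZVP//B3LYP-D3(BJ)/def2-SVP in the gas phase and the energies are given in free energy (low modes after Grimme, 1 M), unless something else is named; a barrier is counted from the reactant at its lowest located minimum. The thermodynamics of the step come to a reaction energy of -16.6 kcal/mol in free energy (low modes after Grimme, 1 M) between the separate, relaxed molecules of the two sides at ωB97M-V/def2-TZVP//B3LYP-D3(BJ)/def2-SVP in the gas phase. A continuum medium was also tried: going from the gas phase to the SMD (solvation model based on density) continuum model of toluene at B3LYP-D3(BJ)/def2-SVP, in electronic energy, moves the barrier, counted from the reactant at its lowest located minimum, by 0.2 kcal/mol, which counts as about the same. Two other functionals as a cross-check: the climb is a 29.3 kcal/mol barrier in free energy (low modes after Grimme, 1 M) above the reactant at its lowest located minimum at PBE0-D3(BJ)/def2-TZVP//B3LYP-D3(BJ)/def2-SVP in the gas phase. With the other one it is a 32.8 kcal/mol barrier in free energy (low modes after Grimme, 1 M) above the reactant at its lowest located minimum at M06-2X/6-311+G(d,p)//B3LYP-D3(BJ)/def2-SVP in the gas phase. The reference value for these notes is a 32.8 kcal/mol barrier in free energy (low modes after Grimme, 1 M) above the reactant at its lowest located minimum at ωB97M-V/def2-TZVP//B3LYP-D3(BJ)/def2-SVP in the gas phase. The blind forecast of 27.5 kcal/mol for the barrier in free energy (low modes after Grimme, 1 M) above the reactant at its lowest located minimum at ωB97M-V/def2-TZVP//B3LYP-D3(BJ)/def2-SVP in the gas phase was 5.3 kcal/mol too low.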